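Which ring of atoms holds the bonds that change? The reaction as drawn is `C[C:6](C[C:2](N)([OH:7])[CH3:1])=[O:8]>>C[C:6](C[C:2](N)=[O:7])([OH:8])[CH3:1]`. The bonds that change in this step: a carbon-carbon bond forms, a hydrogen-oxygen bond forms, a carbon-carbon bond breaks, a hydrogen-oxygen bond breaks, a carbon-oxygen single bond becomes a double bond and a carbon-oxygen double bond becomes a single bond; the members of its class, steps that start from one molecule, drawn from two public data sets and recomputed here, share this pattern. For the class it counts which bonds change and which of them share an atom, nothing else in the molecule; no member has more than 10 non-hydrogen atoms.

Which atoms make up that ring? At the saddle point the reacting atoms form a ring of six atoms: C1, C2, O7, H7, O8 and C6.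

What does the reactant hold at these atoms? It is an open chain. C2 carries four groups: the methyl carbon C1, an amino group, the hydroxyl oxygen O7 with its hydrogen H7, and a methylene group. That methylene group links C2 to C6, a ketone carbon that bears a methyl group of its own and the doubly bonded oxygen O8.

Which bonds change between these atoms? At carbon, C2-C1 breaks and the new bond C1-C6 forms. At hydrogen, O7-H7 breaks and the new bond O8-H7 forms. C2-O7 rises to a double bond, and C6-O8 drops to a single bond.

What is new in the product? C6 now bears two methyl groups and a hydroxyl group, and C2 is the carbon of an amide group, with O7 as its carbonyl oxygen.

Measured from the minimum at the reactant end of the path, the two barriers share one level, B3LYP-D3(BJ)/def2-SVP, which also gave geometries and harmonic frequencies; the gas counts as ideal, 1 atm, 298.15 K; in this class one molecule passes through the saddle point. Three terms lead from the electronic barrier to the free energy of activation: zero-point energy, thermal enthalpy, and minus the temperature times the entropy, each as a change. The electronic barrier of this step, 52.5 kcal/mol, becomes 51.2 kcal/mol in free energy: the correction amounts to -1.3 kcal/mol. Four in five of 162 counted steps of the class show a correction from -4.0 kcal/mol to -1.5 kcal/mol, median -2.6 kcal/mol; this step's correction lies over that range. For a further step of the class: its electronic barrier less 2.6 kcal/mol, margin 1.4 kcal/mol: enough in at least four of five counted steps. For this step the median correction gives 49.9 kcal/mol, the computed barrier 51.2 kcal/mol: a gap of 1.3 kcal/mol, inside the margin; the margin is the longer of that range's two sides from the median, so a step beyond the end nearer the median can still lie inside it.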